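`C=C/[CH:1]=[N+:9](/C)[O-:7].CCO[C:4]#[CH:8]>>C=C[C@@H:1]1[N:9](C)[O:7][C:4](OCC)=[CH:8]1`

`C=C/[CH:1]=[N+:9](/C)[O-:7].C1CC1[C:4]#[CH:8]>>C=C[C@H:1]1[N:9](C)[O:7][C:4](C2CC2)=[CH:8]1`

As drawn, from left to right, either reaction is a 1,3-dipolar cycloaddition of a nitrone to an alkyne.

The nitrone is the same in the ethoxy member and the cyclopropyl member: a carbon-nitrogen double bond, C1-N9, with a vinyl group on C1, and with a methyl group and a negatively charged oxygen, O7, on the positively charged N9. The other partner in each is a terminal alkyne, with one hydrogen on C8 and a substituent on C4. The bond changes read the same for the two members. Two new bonds form: C1-C8 joins the nitrone carbon to the hydrogen-bearing end of the alkyne, and O7-C4 joins the nitrone oxygen to its substituted end. C1-N9 drops to a single bond, and C8-C4 goes from a triple bond to a double bond. The formal charges on N9 and O7 are gone in the drawn product. The one change between the members sits directly on C4, an atom of the new O7-C4 bond: the ethoxy member carries an ethoxy group there, attached through its oxygen, and the cyclopropyl member carries a cyclopropyl group, attached through a ring carbon. Each product is a neutral five-membered ring of C1, N9, O7, C4 and C8, with the vinyl group on C1, the methyl group on N9, and the ethoxy or cyclopropyl group still on C4.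

Gaps of 1.0 kcal/mol or less are left uncalled; one set of geometries, from B3LYP-D3(BJ)/def2-SVP, serves both levels; all barriers here are electronic energies in the gas phase; both members' barriers are counted from the separated molecules.

At B3LYP-D3(BJ)/def2-SVP, the ethoxy member has a barrier of 8.4 kcal/mol and the cyclopropyl member one of 11.4 kcal/mol; between the two lies a gap of 3.0 kcal/mol, the ethoxy member being the lower.

At ωB97M-V/def2-TZVP the calculation gives 12.8 kcal/mol for the ethoxy member and 14.9 kcal/mol for the cyclopropyl member, a gap of 2.1 kcal/mol with the ethoxy member as the lower.

From B3LYP-D3(BJ)/def2-SVP to ωB97M-V/def2-TZVP the ethoxy member's barrier moves by +4.4 kcal/mol and the cyclopropyl member's by +3.5 kcal/mol; the cyclopropyl member's barrier less the ethoxy member's makes a gap of +3.0 kcal/mol before the change and of +2.1 kcal/mol after, a move of 0.9 kcal/mol.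

Across 326 counted pairs of 329 reactions in this class, the median size of a barrier's move is 4.8 kcal/mol, that of a gap's move 0.5 kcal/mol; 0.9 kcal/mol or less is the move of eight gaps in ten; among the 221 pairs with a called gap at B3LYP-D3(BJ)/def2-SVP the order is the same at ωB97M-V/def2-TZVP for 181, the other way round for 1 and too close to call for 39; the count takes in this pair too.

When a further pair of the class is taken up, the gap at ωB97M-V/def2-TZVP is estimated as the gap at B3LYP-D3(BJ)/def2-SVP, plus or minus 0.9 kcal/mol in eight cases of ten; a barrier by itself moves by 4.8 kcal/mol in the median, at least twice as far as a gap (0.5 kcal/mol); these numbers are on the change of level alone, not on how true either level is.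

With 0.9 kcal/mol, the move of this pair's gap lies within the allowance of 0.9 kcal/mol; the ethoxy member has the lower barrier at B3LYP-D3(BJ)/def2-SVP and at ωB97M-V/def2-TZVP alike: the order holds.

How often such an estimate holds was counted on some computed cases of the class; for further cases it may hold less often.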